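`[Rh+2:5]<-1<-2<-3<-4([O:2]C(C)=[O:3])(<-[c]5([c]1([c-]4(C)[c]3([c]52C)C)C)C)<-[n:6]1c(-c2[cH:1]cccc2)nc(nc1OC)C(Cl)(Cl)Cl`

Both sides of the step keep Rh5, the ring of methyl-bearing carbons on it, and N6 of the triazine ring, with its methoxy and trichloromethyl groups in place. O2 also stays on the metal throughout, and the phenyl group stays joined to the triazine. Here is the step: `[Rh+2:5]<-1<-2<-3<-4([O:2]C(C)=[O:3])(<-[c]5([c]1([c-]4(C)[c]3([c]52C)C)C)C)<-[n:6]1c(-c2[cH:1]cccc2)nc(nc1OC)C(Cl)(Cl)Cl>>[Rh+2:5]<-1<-2<-3<-45(<-[O:2]=C(C)[OH:3])(<-[c]6(C)[c]4(C)[c-]3(C)[c]2(C)[c]61C)<-[n:6]1c(nc(C(Cl)(Cl)Cl)nc1-c1[c:1]5cccc1)OC`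

The step is a carbon-hydrogen cleavage at rhodium in which a bound carboxylate takes the hydrogen. In the drawing Rh5-C1 and H1-O3 form while C1-H1 breaks. Behind both geometries and energies stands a neural network potential named OrbMol v2. The ligands on Rh5 at the start include pentamethylcyclopentadienyl and acetate. N6 completes the set of groups on the metal at the start, and the acetate holds Rh5 through O2 alone, leaving O3 free and pointing at H1. C1 belongs to the phenyl ring, next to the carbon joined to the triazine. The new bond to C1 therefore completes a five-membered ring of Rh5, N6, a triazine carbon and two phenyl carbons. At the end, acetic acid sits on the metal through O2. Opening the carboxylate chelate comes before this step and is not in the barrier. This is a single step of the cycle, from a complex treated as already formed.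

Now we ask what the drawing leaves open. How near is C1 to Rh5 before H1 moves? How far along is the transfer at the saddle point, and what path does H1 take between C1 and O3? Does the metal keep its hold on O2 and N6?

The drawing omits it, but at the start C1 is in contact with Rh5. Before the step Rh5-C1 is 2.63 Å, at the transition state 2.24 Å, after the step 2.05 Å. Before the step C1-H1 is 1.09 Å, at the transition state 1.32 Å. H1-O3 is 1.34 Å at the transition state and 0.98 Å after the step. The angle C1-H1-O3 measures 162° at the saddle. Rh5-O2 runs from 2.04 Å through 2.10 Å at the transition state to 2.17 Å. At the saddle point Rh5-N6 measures 2.11 Å; it is 2.12 Å before the step and 2.10 Å after the step. Within the new ring, the angle N6-Rh5-C1 is 76° at the saddle point and 78° after the step. Across the metal, the angle O2-Rh5-C1 is 102° in the transition state.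

We turn to the energies. OrbMol v2 aims to copy ωB97M-V/def2-TZVPD, and a small network taught at this level on similar steps corrected the electronic energies. How tall is the barrier, then? Barriers count from the first minimum, as gas-phase electronic energy. The path crosses a saddle point 7.2 kcal/mol above the start. One initial conformer stands behind the barrier. The end lies 9.8 kcal/mol below the start. From the end we read off 17.0 kcal/mol for the reverse step. Electronic energies include no zero-point energy, while a hydrogen moves in this step. The system is a singly charged cation, computed without a counterion.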